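The bonds at issue in `CCOC(=O)c1ccc[c:9]([O:2][C:6](C)=[S:4])c1>>CCOC(=O)c1ccc[c:9]([S:4][C:6](C)=[O:2])c1` are C9-S4, which forms, and C9-O2, which breaks. As drawn, from left to right, this step is a 1,3 shift of an aryl group from oxygen to sulfur in O-aryl thiono compounds. In the drawn reactant, C9 is a carbon of the benzene ring and is joined through O2 to C6. C6 bears a methyl group and is double-bonded to S4. The ethyl ester group stands on the same ring, with one ring carbon between its point of attachment and C9. The drawing also asks for two changes that leave C9 untouched: O2-C6 rises to a double bond and C6-S4 drops to a single bond. O2 and S4 are both attached to C6, so C9 passes between two atoms of one unit.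

Does an intermediate stand between the two structures? The path has a single stage. The saddle point has a single imaginary frequency of 574i cm-1. How is that motion shared between the two bonds at C9? Of the stretching of the two forming and breaking bonds in the imaginary mode, C9-O2 makes up 73%.

What are the distances at this point? The two bonds start and finish as C9-O2 at 1.39 Å at the reactant end of the path and C9-S4 at 1.78 Å at the product end of the path. The optimised saddle point has C9-S4 at 2.29 Å and C9-O2 at 1.86 Å at the transition state.

How far has each bond come? Bond orders are Wiberg bond orders in the IAO basis and charges are IAO charges, at B3LYP-D3(BJ)/def2-SVP. The structure carries a C9-S4 bond order of 0.54 at the transition state and a C9-O2 bond order of 0.43. Measured along the whole path, C9-S4 has covered 52% of the way to its product bond order, and C9-O2 has covered 55% of the way to its product bond order. At the transition state, C9-O2 and C9-S4 are about equally far along, and the transition state is central. And the two bonds at C6, which stay in place as bonds between the same atoms? Here the calculation has an O2-C6 bond order of 1.49 at the transition state and a C6-S4 bond order of 1.38.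

What happens to the charge on the three atoms of the shift? S4 carries -0.14 e on S4 at the reactant end of the path, set beside -0.04 e on S4 at the transition state. O2 carries -0.28 e on O2 at the reactant end of the path, set beside -0.35 e on O2 at the transition state. C9 carries 0.20 e on C9 at the reactant end of the path, set beside 0.15 e on C9 at the transition state.

How high is the climb, and where does the step end? Here the level is B3LYP-D3(BJ)/def2-TZVP//B3LYP-D3(BJ)/def2-SVP in the gas phase, energies are told in free energy (harmonic, 1 M) and a barrier is measured from the minimum at the reactant end of the path, save where something else is named. The climb to the saddle point comes out as a barrier of 38.1 kcal/mol at B3LYP-D3(BJ)/def2-TZVP//B3LYP-D3(BJ)/def2-SVP in the gas phase, in free energy (harmonic, 1 M), above the minimum at the reactant end of the path. The computed step closes with a -14.1 kcal/mol reaction energy at B3LYP-D3(BJ)/def2-TZVP//B3LYP-D3(BJ)/def2-SVP in the gas phase, in free energy (harmonic, 1 M), between the minima at the two ends of the path.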